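Faced with the reaction `OC([C@H]1NC[C@H]2[C@@H]1C([C@](OCC(F)(F)F)([O-:9])[NH+:7]1CCCC1)=NO2)=O.[O:5]=[c:4]1cccc[nH:8]1>>FC(F)(CO[C@@]([N:7]1CCCC1)(C1[C@H]2[C@@H](ON=1)CN[C@@H]2C(=O)O)[OH:9])F.c1c[n:8][c:4]([OH:5])cc1`, the forecaster pictured the pyridone as a bridge between the two charged sites of the substrate. The drawing shows a proton relay through 2-pyridone which converts a zwitterionic tetrahedral adduct into the neutral form.

As drawn, the substrate carries H7 on N7, which bears a positive formal charge, and a negative formal charge on O9. N7 and O9 sit on one tetrahedral carbon, which also holds the trifluoroethoxy group. The pyridone holds H8 on the ring nitrogen N8 and the double-bonded oxygen O5 on C4. Two bonds form, O9-H8 and H7-O5, and two break, N7-H7 and N8-H8, while O5-C4 becomes a single bond.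

The forecaster judged the charge-separated substrate to be very poorly stabilised. Neutralising both charges should release a great deal of energy, even after the cost of the pyridone tautomer change. The forecaster inferred a low barrier from this. Both protons should be pre-stretched toward their acceptors in the reactant, and the bridge should need only slight reorganisation. Loss of zero-point energy in the stretching modes should reduce the electronic barrier further, and the free-energy correction should change it only slightly.

The forecaster pictured the two transfers as concerted but unequal. O9 was thought to be the strongest base present. The proton on N8 was thought to be fairly acidic. H8 should therefore stand near the centre between N8 and O9, so N8-H8 should be strongly stretched. O5 was thought to be a weaker base until negative charge builds on the pyridone ring. N7-H7 should therefore stretch only moderately. Growing negative charge on the pyridone ring should pull on this bond all the same, and it should clearly exceed its normal length.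

The origin of coordinates and energies is a neural network potential, OrbMol v2. The measure is gas-phase free energy (Grimme's treatment of low modes, 1 atm and 298 K), from the minimum at the start of the path, unless noted; at the start of the path the molecules lie together as one complex. This step carries a reaction energy of -0.9 kcal/mol from start to end of the path, where the products lie together as one complex. At this level, and measured from complex to complex, the step releases less energy than the forecaster expected. For the saddle point the calculation returns a barrier that comes to 2.2 kcal/mol. The blind forecast of 3.0 kcal/mol for the barrier was 0.8 kcal/mol too high. The path began from a single starting conformer.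

The geometry comes next, and with it the measure of bond change. The Wiberg bond orders stem from GFN2-xTB. On the forming side, O9-H8 at the saddle point, 1.32 Å, is longer than H7-O5, 1.13 Å. The finished bonds appear as O9-H8 measuring 1.00 Å at the end of the path and H7-O5 measuring 1.00 Å at the path's end. The forming bonds carry a bond order of 0.31 for O9-H8 in the transition structure and a bond order of 0.56 for H7-O5. The bond between the ring carbon and the oxygen of the pyridone has a bond order of 1.29 for O5-C4. The breaking bonds show a bond order of 0.31 for N7-H7 and a bond order of 0.57 for N8-H8.

Their lengths complete the account, one bond at a time. The optimised structures have N7-H7 at 1.05 Å in the path's first minimum and N7-H7 measuring 1.40 Å in the transition structure. The guess of 1.20 Å for N7-H7 lay 0.20 Å too short. The other breaking bond has N8-H8 at 1.04 Å at the path's reactant end and N8-H8 measuring 1.17 Å at the transition state. The forecast of 1.38 Å for N8-H8 lay 0.21 Å too long. The potential was fitted to ωB97M-V/def2-TZVPD. The energy of the saddle point was lowered by three tenths of a kcal/mol, to agree with DFT on related steps.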